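Question: which bonds are new and which are gone when the two molecules on the left of this step become the two on the right? On the left stand methyl propyl selenide, `CCC[Se:5]C`, with its selenium labelled Se5, and peracetic acid, `C[C:6](=[O:3])[O:2][OH:8]`, whose acetyl group, with carbon C6 and carbonyl oxygen O3, sits on the peroxide oxygen O2, while the outer peroxide oxygen O8 carries H8. On the right stand the selenoxide `CCC[Se@:5](C)=[O:8]` and acetic acid `C[C:6]([OH:3])=[O:2]`. As drawn, from left to right, this step is an oxidation of a selenide to the selenoxide by a peracid. The oxygen O8 passes from the peracid to the selenium: Se5-O8 is a new bond, and O8-O2 is lost. In the selenoxide, O8 has no bond other than the one to Se5, drawn double, and Se5 is drawn with a defined configuration, which the selenide does not have. All four molecules are drawn neutral, with no formal charge on Se5 or O8. The hydrogen H8 changes partners: O8-H8 breaks and H8-O3 forms, and O3, the carbonyl oxygen on the left, is the hydroxyl oxygen of acetic acid on the right. O2, a peroxide oxygen on the left, is the carbonyl oxygen on the right. At C6, C6-O3 drops to a single bond and O2-C6 rises to a double bond. The class is one in which two molecules become two others; both reaction energies are taken between the separate, relaxed molecules of the two sides, the reactant side's energy being taken off the product side's; geometries, harmonic frequencies and energies are all computed at B3LYP-D3(BJ)/def2-SVP in the gas phase. The electronic reaction energy of this step, -24.3 kcal/mol, becomes -24.8 kcal/mol with zero-point energy: the correction amounts to -0.5 kcal/mol. The correction is a change in zero-point energy, the energy that every vibration keeps even at absolute zero: the product side's zero-point energy less the reactant side's. Over all 2,488 computed steps in which two molecules become two others, whatever their class, none larger than 24 non-hydrogen atoms, the median of the corrections is +1.2 kcal/mol and four in five fall between -0.2 kcal/mol and +1.8 kcal/mol; without a class to go by, the rule by the count of molecules gives the estimate: the electronic reaction energy itself, with a margin of 1.8 kcal/mol. A step run backwards has the opposite correction, though, so that estimate holds only for steps like those counted. Among 48 counted steps of this class the median correction is -0.3 kcal/mol; -0.5 kcal/mol to -0.1 kcal/mol holds four in five; the step told here stands at the lower end of that range. On a further step of the class the estimate of the reaction energy with zero-point energy is its electronic reaction energy less 0.3 kcal/mol, with a margin of 0.2 kcal/mol, and at least four in five of the counted corrections lie that near the median; a margin here is on the correction alone, not on the reaction energy's own accuracy; the class's margin, 0.2 kcal/mol, is more than half of its median correction's 0.3 kcal/mol: the class's rule tells the sign of the correction rather than its size. Here the rule by the count of molecules leaves -24.3 kcal/mol as it stands, and the calculation gives -24.8 kcal/mol: a gap of 0.5 kcal/mol, inside that rule's margin of 1.8 kcal/mol. With the class's median instead, -24.3 kcal/mol less 0.3 kcal/mol makes -24.6 kcal/mol, 0.2 kcal/mol away from the computed -24.8 kcal/mol, inside the class's margin of 0.2 kcal/mol; the nearer estimate is the class's.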